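`C[Si](C)(C)[C@H:4]1[CH:1]=[C:8](C(F)(F)F)[O:3]1>>C[Si](C)(C)/[CH:4]=[CH:1]/[C:8](C(F)(F)F)=[O:3]`

`COc1cccc([C@H:4]2[CH:1]=[C:8](C(F)(F)F)[O:3]2)c1>>COc1cccc(/[CH:4]=[CH:1]/[C:8](C(F)(F)F)=[O:3])c1`

The pair shown is made of two reactions of a single class: from left to right as drawn, a four-electron ring opening of a 2H-oxete each time.

Same in both, to start: in the trimethylsilyl member and in the 3-methoxyphenyl member, the trifluoromethyl group stands on C8, and the atoms whose bonds change are C1, C4, C8 and O3. On the left-hand side of each reaction these four atoms make up a four-membered ring, an oxete: O3 is bonded to C8 and to C4, C8 is double-bonded to C1, and C1 is bonded to C4. On the right-hand side the ring is gone and the same atoms form an open chain running O3, C8, C1, C4, which makes each product a trifluoromethyl ketone. Bond by bond, for both reactions: O3-C4 breaks. O3-C8 rises to a double bond, C1-C4 rises to a double bond, and C8-C1 drops to a single bond. The one group that is changed is the group on C4. In the trimethylsilyl member, C4 carries a silicon atom with three methyl groups; in the 3-methoxyphenyl member, C4 carries a benzene ring with the methoxy group meta to that attachment. On both sides of each reaction this group sits directly on C4, an atom whose bonds change. The methoxy group itself is further off, on a ring carbon outside the four reacting atoms.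

One definition serves both members: right-hand side less left-hand side, taken between the reactant and the product, each at its lowest located minimum; lower means further towards the negative; at 1.0 kcal/mol or less apart, two reaction energies are too close to call; neither the kind of energy nor the medium changes: each number is an electronic reaction energy in the gas phase; reactants and products keep the structures optimised at B3LYP-D3(BJ)/def2-SVP, at whichever level their energy is computed.

Taken at M06-2X/def2-TZVP, the reaction energy is -24.7 kcal/mol in the trimethylsilyl member's case and -27.7 kcal/mol in the 3-methoxyphenyl member's: a difference of 3.0 kcal/mol, and the 3-methoxyphenyl member lies lower.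

The reaction energies at ωB97M-V/def2-TZVP are -25.1 kcal/mol (the trimethylsilyl member) and -27.0 kcal/mol (the 3-methoxyphenyl member), so that the 3-methoxyphenyl member lies 1.9 kcal/mol lower.

The 3-methoxyphenyl member's reaction energy less the trimethylsilyl member's equals the energy of an exchange on paper, in which the 3-methoxyphenyl member's reaction runs forwards and the trimethylsilyl member's backwards.

The trimethylsilyl member's reaction energy shifts by -0.4 kcal/mol between M06-2X/def2-TZVP and ωB97M-V/def2-TZVP; the 3-methoxyphenyl member's shifts by +0.7 kcal/mol: the difference goes from -3.0 kcal/mol to -1.9 kcal/mol, a change of 1.1 kcal/mol.

The count for this class covers 368 pairs built from 264 reactions: by size, reaction energies shift by 0.3 kcal/mol in the median and differences change by 0.4 kcal/mol; eight in ten differences change by no more than 0.8 kcal/mol; 296 pairs can be ranked at M06-2X/def2-TZVP, and at ωB97M-V/def2-TZVP the ranking is unchanged in 280, reversed in none and lost, as too close, in 16; this pair is part of that count.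

On a further pair from this class, estimate the difference at ωB97M-V/def2-TZVP by the one at M06-2X/def2-TZVP; eight times out of ten the two lie within 0.8 kcal/mol; of the 296 ranked pairs the ranking survives in 280; single reaction energies are shifted no more than differences in this class: 0.3 kcal/mol against 0.4 kcal/mol in the median; the counts compare one setting with the other and give no verdict on either level.

In this pair the difference changes by 1.1 kcal/mol, outside the rule's 0.8 kcal/mol; the 3-methoxyphenyl member stays the lower member, at M06-2X/def2-TZVP and at ωB97M-V/def2-TZVP.

How often such an estimate holds was counted on some computed cases of the class; for further cases it may hold less often.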